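`[H]/N=[CH:1]\[CH2:4]/[C:8](=N/[H])[O:5]C`

Start with the drawing and read off the groups on the reacting atoms: C1 carries a hydrogen and a doubly bonded imino nitrogen, C8 carries a second imino nitrogen and the methoxy oxygen O5, and C4 is the methylene between them: `[H]/N=[CH:1]\[CH2:4]/[C:8](=N/[H])[O:5]C>>N=[C:8]=[CH2:4].[H]/N=[CH:1]\[O:5]C`. A class here gathers steps in which the same bonds change; in this step a carbon-oxygen bond forms, a carbon-carbon bond breaks, a carbon-oxygen bond breaks and a carbon-carbon single bond becomes a double bond; its fellow members are steps that start from one molecule, from two public data sets, recomputed here. In the steps of one class the same bonds change and the same ones share an atom; the members have at most 10 non-hydrogen atoms. What molecule do you start from? It is an open chain of three carbons, `[H]/N=[CH:1]\[CH2:4]/[C:8](=N/[H])[O:5]C`, with an imino group at each side of the methylene and a methoxy group on the carbon of one of them. What do you end with? Two separate molecules, a ketenimine and methyl formimidate. Now take the bonds one at a time. C4-C1 breaks, and the chain is cut there. C8-O5 breaks, C1-O5 forms, and C4-C8 rises to a double bond. Which atoms make up the ring at the saddle point? C1, C4, C8 and O5, a ring of four atoms. What is new in the products? In the ketenimine `[CH2:4]=[C:8]=N`, C8 now stands between two double bonds, and in methyl formimidate `[H]/N=[CH:1]\[O:5]C`, C1 now bears O5. Both barriers are electronic energies in the gas phase, counted from the minimum at the reactant end of the path, on geometries from B3LYP-D3(BJ)/def2-SVP. -0.8 kcal/mol: by so much this step's barrier moves from M06-2X/def2-TZVP, 85.9 kcal/mol, to ωB97M-V/def2-TZVP, 85.1 kcal/mol. That move has a median of -2.2 kcal/mol in its class (343 steps computed alike) and runs from -3.1 kcal/mol to -0.5 kcal/mol in eight of ten: this step lies inside that span. Add the class's median to a barrier at M06-2X/def2-TZVP: in eight of ten or more of these steps the sum lay within 1.7 kcal/mol of the barrier at ωB97M-V/def2-TZVP; on a next step of the class allow for as much. This step's own barriers, 85.9 kcal/mol at M06-2X/def2-TZVP and 85.1 kcal/mol at ωB97M-V/def2-TZVP, differ by 0.8 kcal/mol; the sum with the median, 83.7 kcal/mol, is 1.4 kcal/mol off, within the allowance; here the barrier at M06-2X/def2-TZVP taken as it is lies nearer than the sum. The 343 steps counted include this step.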